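Going from left to right in `O=[C:1]1[O:4][CH2:6][C@H:2]1OC(F)(F)F>>O=[C:1]=[CH:2]OC(F)(F)F.[O:4]=[CH2:6]`, what happens to C2-C6 and O4-C1, and which bonds are made in their place?

The step drawn here, read from left to right, is a [2+2] cycloreversion of a beta-lactone to a ketene and a carbonyl compound.

Both of the bonds you name break, and one molecule becomes two. The molecule on the left is a four-membered ring of three carbons and one oxygen. Its carbonyl carbon is C1, which is bonded to C2 and to O4; O4 is bonded to the methylene carbon C6, and C6 is bonded to C2. C2 carries one hydrogen and a trifluoromethoxy group, and it is drawn with a fixed configuration. C6 carries two hydrogens. On the right, one molecule is the ketene, a chain of C2, C1 and the carbonyl oxygen, in which C2-C1 rises to a double bond. C2 is drawn there with no configuration, and it bears a hydrogen and the trifluoromethoxy group. The other molecule is formaldehyde, in which C6-O4 rises to a double bond. Each of these double bonds stands on a pair of atoms already bonded in the ring, and no pair of atoms apart on the left is joined on the right.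

The geometries come from B3LYP-D3(BJ)/def2-SVP and stay the same at both levels; by reaction energy is meant the difference between the separate, relaxed molecules of the two sides; all energies are electronic energies in the gas phase. At B3LYP-D3(BJ)/def2-SVP this step's reaction energy is 43.3 kcal/mol; at B3LYP-D3(BJ)/def2-TZVP it is 38.1 kcal/mol; the shift is -5.2 kcal/mol. In this class, with 167 steps counted, the median shift is -5.9 kcal/mol and eight of ten fall between -7.3 kcal/mol and -5.4 kcal/mol; this step is among those counted and lies over that span. For a further step in this class, the estimate of the reaction energy at B3LYP-D3(BJ)/def2-TZVP is the value at B3LYP-D3(BJ)/def2-SVP less 5.9 kcal/mol, allowing 1.4 kcal/mol (how far the span above reaches from its median); what the margin covers is the shift's spread among the counted steps, not the error of either level. On this step: 43.3 kcal/mol less 5.9 kcal/mol gives 37.4 kcal/mol; the calculation at B3LYP-D3(BJ)/def2-TZVP has 38.1 kcal/mol, 0.7 kcal/mol away, inside the margin; a step beyond the span's end nearer the median can still lie inside the margin, which is the span's longer side.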